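As drawn in `CO[CH:1]=[C:5]=O.C1C[CH:7]=[CH:9]O1>>CO[C@@H:1]1[C:5](=O)[C@@H:9]2OCC[C@H:7]12`, a methoxy group sits on C1 of the ketene, and C1 carries one hydrogen besides; in the partner, the ring oxygen sits on C9 and a ring methylene sits on C7.

As drawn, from left to right, this step is a [2+2] cycloaddition of a ketene with an alkene to a cyclobutanone.

On the left stand two molecules. The ketene `CO[CH:1]=[C:5]=O` is an open chain: C1 is doubly bonded to C5, and C5 is doubly bonded to an oxygen atom. The partner `[CH:7]1=[CH:9]OCC1` is a five-membered ring of four carbons and one oxygen. Its one carbon-carbon double bond joins C7 and C9. On the right stands one molecule, `CO[C@@H:1]1[C:5](=O)[C@@H:9]2OCC[C@H:7]12`, a bicycle in which a cyclobutanone shares an edge with a five-membered ring holding one oxygen. The ring of the cyclobutanone runs C1, C5, C9, C7, with the carbonyl at C5. Two bonds are new on the product side: C1-C7 forms and C5-C9 forms. C1-C5 drops to a single bond, and C9-C7 drops to a single bond and is the shared edge. Each of C1, C7 and C9 bears one hydrogen in the product and is drawn with a defined configuration.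

By reaction energy is meant the difference between the separate, relaxed molecules of the two sides; one set of geometries, optimised at B3LYP-D3(BJ)/def2-SVP, serves both levels; electronic energies in the gas phase are used throughout. At B3LYP/def2-SVP this step's reaction energy is -28.7 kcal/mol; at B3LYP-D3(BJ)/def2-SVP it is -35.4 kcal/mol; that is a shift of -6.7 kcal/mol. Among the 85 steps counted for this class, the median shift is -6.2 kcal/mol, with eight of ten between -7.5 kcal/mol and -5.0 kcal/mol; this step is among those counted and lies inside that span. Given a further step of the class, its reaction energy at B3LYP/def2-SVP less 6.2 kcal/mol stands for the one at B3LYP-D3(BJ)/def2-SVP, allowing 1.3 kcal/mol, as far as that span reaches from the median; the margin tells how well the one level can stand in for the other in this class, not how accurate either is. Applied to this step, the rule turns -28.7 kcal/mol into -34.9 kcal/mol (less 6.2 kcal/mol), against -35.4 kcal/mol at B3LYP-D3(BJ)/def2-SVP, 0.5 kcal/mol away, inside the margin.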